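`O=[S@:6]1[O:5][CH2:9][CH:2]=[CH:7][C@@H:3]1c1ccc(Cl)cc1>>O=[S:6]=[O:5].Clc1ccc(/[CH:3]=[CH:7]/[CH:2]=[CH2:9])cc1`

`COC[C@@H:3]1[CH:7]=[CH:2][CH2:9][O:5][S@:6]1=O>>COC/[CH:3]=[CH:7]/[CH:2]=[CH2:9].O=[S:6]=[O:5]`

The two reactions drawn here belong to one class: read from left to right, each is a retro-hetero-Diels-Alder loss of sulfur dioxide from a sultine to a diene.

In both reactions the starting ring is the same six-membered sultine: S6, O5, C9, C2, C7 and C3 stand in that order around it, with C2 and C7 joined by a double bond and C9 a methylene carbon bonded to O5. S6 also carries a doubly bonded oxygen outside the ring, and C3, bonded to S6 and C7, carries one hydrogen and one substituent. As drawn, each ring opens at two places: C3-S6 breaks and C9-O5 breaks. C7-C2 drops to a single bond, C3-C7 rises to a double bond, C2-C9 rises to a double bond, and O5-S6 rises to a double bond. The one group that differs stands on C3, directly on an atom of the breaking bond C3-S6: the 4-chlorophenyl member has there a benzene ring with chlorine para to C3, and the methoxymethyl member has a methylene carbon bearing a methoxy group. The products are sulfur dioxide, built from S6, O5 and the outer oxygen, and an open-chain diene with the carbon chain C3, C7, C2, C9, in which C9 is a terminal methylene, the C3-C7 double bond is trans, and C3 bears the varied group.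

The barriers are told in electronic energy, all of them at B3LYP-D3(BJ)/def2-SVP; one set of geometries, from the gas phase, serves both media; no lower barrier is named where the two lie within 1.0 kcal/mol; the two barriers have one kind of zero: the reactant at its lowest located minimum. In the gas phase the calculation gives 17.7 kcal/mol for the 4-chlorophenyl member and 20.7 kcal/mol for the methoxymethyl member; between the two lies a gap of 3.0 kcal/mol, the 4-chlorophenyl member being the lower. The 4-chlorophenyl member's barrier stands at 18.0 kcal/mol and the methoxymethyl member's at 20.6 kcal/mol in a conductor-like polarizable continuum model of toluene: the two lie 2.6 kcal/mol apart, and the 4-chlorophenyl member has the lower barrier. Set against the gas phase, the conductor-like model of toluene moves the 4-chlorophenyl member's barrier by +0.3 kcal/mol and the methoxymethyl member's by -0.1 kcal/mol; the gap, the methoxymethyl member's barrier less the 4-chlorophenyl member's, goes from +3.0 kcal/mol to +2.6 kcal/mol: a move of 0.4 kcal/mol. With 240 pairs of 221 reactions of this class counted, a single barrier moves by a median of 0.3 kcal/mol, the gap of a pair by a median of 0.2 kcal/mol, signs left aside; eight of ten gaps keep within 0.4 kcal/mol; 117 of the pairs have a gap that is called in the gas phase: in the conductor-like model of toluene the order is kept in 112 of these, turned round in none and too close to call in 5; the count holds this pair too. Turning to a further pair of the class, the gap in the conductor-like model of toluene is estimated as the gap in the gas phase, plus or minus 0.4 kcal/mol in eight cases of ten; the barriers themselves move somewhat further: 0.3 kcal/mol in the median against 0.2 kcal/mol, less than twice as far; none of these numbers says how accurate the continuum model is. The gap of this pair moves by 0.4 kcal/mol, which lies within the 0.4 kcal/mol of eight in ten; the 4-chlorophenyl member has the lower barrier in the gas phase and in the conductor-like model of toluene alike: the order holds.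

How often such an estimate holds was counted on some computed cases of the class; for further cases it may hold less often.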